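What sits on and next to the reacting atoms can be read off the reaction as drawn: `C1[CH:1]=[CH:4][CH:8]=[CH:9]1.O=C/[CH:2]=[CH:3]/c1ccco1>>O=C[C@@H:2]1[C@@H:1]2C[C@@H:9]([CH:8]=[CH:4]2)[C@H:3]1c1ccco1`.

As drawn, from left to right, this step is a Diels-Alder reaction.

What is each molecule? One is cyclopentadiene, a carbon ring of five atoms. Its double bonds are C1-C4 and C8-C9, joined through the single bond C4-C8, and a methylene carbon links C1 and C9. Each of these four labelled atoms carries one hydrogen and no other group.

The other molecule is an unsaturated aldehyde with its double bond at C2-C3. C2 bears the formyl group and one hydrogen. C3 bears one hydrogen and a furan ring, attached through the ring carbon next to the ring oxygen. The formyl group and the furan ring are drawn trans across C2-C3.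

Which bonds change? Two bonds form: C1-C2 and C9-C3. The formyl-bearing carbon is thus joined to C1, and the furan-bearing carbon to C9. C1-C4, C8-C9 and C2-C3 each drop to a single bond, and C4-C8 rises to a double bond.

What is new in the product? A new ring runs through C1, C2, C3, C9, C8 and C4, and the methylene carbon bridges C1 and C9. C2 keeps its formyl group and C3 its furan ring, and the one double bond left in the new ring is C4-C8.

What shape does the transition state take? It is exo, with the formyl group s-cis to the C2-C3 double bond, and at this saddle point the reacting atoms form a ring of six atoms.

Counted from the separated molecules: electronic energies, gas phase, geometries from B3LYP-D3(BJ)/def2-SVP throughout. Between B3LYP/def2-SVP and B3LYP-D3(BJ)/def2-SVP this step's barrier moves by -11.5 kcal/mol: from 21.4 kcal/mol to 9.9 kcal/mol. That move has a median of -10.5 kcal/mol in its class (3,831 steps computed alike) and runs from -12.3 kcal/mol to -9.0 kcal/mol in eight of ten: this step lies inside that span. The barrier at B3LYP/def2-SVP with the class's median added came within 1.8 kcal/mol of the barrier at B3LYP-D3(BJ)/def2-SVP in eight of ten or more of these steps: allow for as much on a next step of the class. On this step itself 21.4 kcal/mol with the median added gives 10.9 kcal/mol, 1.0 kcal/mol from the 9.9 kcal/mol at B3LYP-D3(BJ)/def2-SVP: within that allowance.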